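`COC[c:11]1[c:12]([O:9][CH2:8][CH:6]=[CH2:7])[cH:4]c[cH:1][cH:5]1>>COC[C@:11]1([CH2:7][CH:6]=[CH2:8])[C:12](=[O:9])[CH:4]=C[CH:1]=[CH:5]1`

`O=[N+]([O-])[c:11]1[c:12]([O:9][CH2:8][CH:6]=[CH2:7])cc[cH:4][cH:1]1>>O=[N+]([O-])[C@:11]1([CH2:7][CH:6]=[CH2:8])[C:12](=[O:9])C=C[CH:4]=[CH:1]1`

Taken from left to right as drawn, each of the two reactions is a Claisen-type [3,3]-sigmatropic rearrangement of an allyl vinyl or allyl aryl ether, sulfide or amine.

Common to the methoxymethyl member and the nitro member: a benzene ring with C11 and C12 as neighbours, and on C12 an allyl chain bound through O9, running on through C8 and C6 to the terminal carbon C7. Left-hand side of each reaction: one aryl ether. Right-hand side of each: one six-membered ring ketone, with C12 as the carbonyl carbon and C11 as a quaternary ring carbon. Bonds, for both members: C11-C7 is new on the right, and O9-C8 is gone. C12-O9 rises to a double bond, C8-C6 rises to a double bond, C6-C7 drops to a single bond and C11-C12 drops to a single bond. The ring labels differ between the two. In the methoxymethyl member, C5-C11 drops to a single bond and C1-C5 rises to a double bond. In the nitro member, C1-C11 drops to a single bond and C4-C1 rises to a double bond. The one changed group is the substituent on C11: methoxymethyl in one member, nitro in the other. On both sides of each reaction it sits directly on C11, an atom whose bonds change, and next to C12 and C7 on the right.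

Reaction energies are ranked with their signs, the more negative being the lower, and not ranked at 1.0 kcal/mol or less apart; either member's reaction energy is a difference between the reactant and the product, each at its lowest located minimum: right-hand side less left-hand side; structures are not part of the comparison: reactants and products are those of B3LYP-D3(BJ)/def2-SVP, and so are the harmonic frequencies; only the kind of energy changes; level and medium stay B3LYP-D3(BJ)/def2-SVP and the gas phase; free energy is meant at 298.15 K, with each molecule as an ideal gas at 1 atm.

The methoxymethyl member has a reaction energy of 11.0 kcal/mol in electronic energy, the nitro member one of 10.8 kcal/mol: a difference of 0.2 kcal/mol, too close to call.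

In free energy, 10.4 kcal/mol is computed as the reaction energy of the methoxymethyl member, 9.1 kcal/mol as that of the nitro member: a difference of 1.3 kcal/mol, and the nitro member lies lower.

On paper, the nitro member's reaction forwards and the methoxymethyl member's backwards add up to an exchange, whose energy is the nitro member's reaction energy less the methoxymethyl member's.

On going from electronic energy to free energy the reaction energy of the methoxymethyl member shifts by -0.6 kcal/mol, the one of the nitro member by -1.7 kcal/mol; the difference was -0.2 kcal/mol and becomes -1.3 kcal/mol: a change of 1.1 kcal/mol.

In this class, where 1,477 pairs of 1,515 reactions are counted, the median shift of a reaction energy is 0.7 kcal/mol in size, the median change of a difference 0.6 kcal/mol; eight in ten differences change by 1.2 kcal/mol or less; of 1,083 pairs with a lower member in electronic energy, that member is still the lower in free energy in 939, the other one in none, and the call is too close in 144; the pairs counted for the class include this pair.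

For one more pair from the class, the difference in electronic energy is kept as the estimate in free energy, with 1.2 kcal/mol either way covering eight cases out of ten; the lower member stays the lower in 939 of 1,083 pairs that can be ranked; for a single reaction energy the median shift is 0.7 kcal/mol: above a difference's 0.6 kcal/mol, yet under twice that; the counts compare one setting with the other and give no verdict on the harmonic treatment.

The rule, applied to this pair, misses by 1.1 kcal/mol, within the 1.2 kcal/mol allowed; and a ranking is possible in free energy (the nitro member lower) but not in electronic energy.

How often such an estimate holds was counted on some computed cases of the class; for further cases it may hold less often.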